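Start with what the drawing alone can tell. In `CCC[C:8]#[N+:3][S-:7]` the carbon C8 carries a propyl group, N3 stands between C8 and S7, N3 bears the formal positive charge and the terminal sulfur S7 the formal negative one. In `c1csc([C:6]#[CH:5])c1` the two alkyne carbons differ: C6 carries a thienyl ring and C5 carries a hydrogen.

What has to be known next is which atom can meet which. Two different alkyne ends make a fork. On the substituted carbon at carbon path, `CCC[C:8]#[N+:3][S-:7].c1csc([C:6]#[CH:5])c1>>CCC[c:8]1[n:3][s:7][cH:5][c:6]1-c1cccs1`, C8-C6 and S7-C5 form, and the thienyl ring ends up on the ring carbon bonded to C8. On the substituted carbon at sulfur path, `CCC[C:8]#[N+:3][S-:7].c1csc([C:6]#[CH:5])c1>>CCC[c:8]1[n:3][s:7][c:6](-c2cccs2)[cH:5]1`, C8-C5 and S7-C6 form, and the thienyl ring ends up on the ring carbon bonded to S7. The two products are `CCCc1nscc1-c1cccs1` and `CCCc1cc(-c2cccs2)sn1`.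

Can the structures alone choose between these? A forecaster tried. The forecaster reasoned that the thienyl ring would polarise the occupied orbital of the alkyne toward C5. It thought that the accepting orbital of the other partner would be concentrated on C8. Pairing the larger coefficients should join C8 to C5 and S7 to C6. The forecaster argued that the propyl group and the thienyl ring would get in each other's way if C8 and C6 were joined. The forecaster expected that the substituted carbon at sulfur path would have the lower barrier, and it guessed a size for the gap between the two barriers.

Unless something else is named, an energy here is an electronic energy at ωB97M-V/def2-TZVP on geometries from B3LYP-D3(BJ)/def2-SVP in the gas phase, and a barrier is counted from the complex of the two partners. On the order of the two barriers, the blind forecast that the substituted carbon at sulfur path would have the lower barrier does not hold: the barrier in electronic energy above the complex of the two partners at ωB97M-V/def2-TZVP//B3LYP-D3(BJ)/def2-SVP in the gas phase on the substituted carbon at sulfur path, 19.4 kcal/mol, is higher than that on the substituted carbon at carbon path, 18.2 kcal/mol. The blind forecast of 2.5 kcal/mol for the gap by which the substituted carbon at sulfur path would lie below the other, both barriers taken in electronic energy above the complex of the two partners at ωB97M-V/def2-TZVP//B3LYP-D3(BJ)/def2-SVP in the gas phase, came out 3.7 kcal/mol too large.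

What do the two saddle points look like? One optimised structure has 2.39 Å for C8-C6 and 2.53 Å for S7-C5 at the transition state of the substituted carbon at carbon path. Its rival has 2.25 Å for C8-C5 and 2.92 Å for S7-C6 at the transition state of the substituted carbon at sulfur path.

With both geometries in view, the barriers can be set side by side. The substituted carbon at carbon path is favoured over the substituted carbon at sulfur path, of the paths computed, and the barrier in electronic energy above the complex of the two partners at ωB97M-V/def2-TZVP//B3LYP-D3(BJ)/def2-SVP in the gas phase of the substituted carbon at sulfur path lies 1.2 kcal/mol above that of the substituted carbon at carbon path. How firm is that verdict? Of the levels tried, some name the other path.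

What sets the two saddle points apart? Bond orders are Wiberg bond orders in the IAO basis, at B3LYP-D3(BJ)/def2-SVP. Counted that way, the mean share of their change in bond order that the two forming bonds have made at the transition state of the substituted carbon at carbon path, 21%, and that at the transition state of the substituted carbon at sulfur path, 17%, are about the same. As for the position along the path, the transition state is early in both paths. Do the two new bonds keep pace within each structure? The synchronicity at the transition state of the substituted carbon at carbon path, 0.83, is smaller than that at the transition state of the substituted carbon at sulfur path, 0.89.

And what of the far ends of the two paths? The reaction energy in electronic energy between the minima at the two ends of the path at ωB97M-V/def2-TZVP//B3LYP-D3(BJ)/def2-SVP in the gas phase on the substituted carbon at carbon path, -76.6 kcal/mol, and that on the substituted carbon at sulfur path, -77.1 kcal/mol, are about the same.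

How far does the gap hang on the level? One path has a 15.2 kcal/mol barrier in electronic energy above the complex of the two partners at B3LYP-D3(BJ)/def2-SVP in the gas phase on the substituted carbon at carbon path. The other has a 15.9 kcal/mol barrier in electronic energy above the complex of the two partners at B3LYP-D3(BJ)/def2-SVP in the gas phase on the substituted carbon at sulfur path.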